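Which bonds have to be made and which broken, atom label by atom label, is read from the reaction as drawn: `COC(=O)[c:2]1[n:8][n:11][cH:9][n:1][n:3]1.OC[C:10]#[CH:6]>>COC(=O)[C@:2]12[N:8]=[N:11][C@H:9]([N:1]=[N:3]1)[C:10](CO)=[CH:6]2`. The step drawn here, read from left to right, is a Diels-Alder reaction of an azine with an alkyne.

Two bonds form, C2-C6 and C9-C10, and the drawing marks no bond as broken outright; the other changes are changes of bond order. On the left stand two molecules. One is a six-membered ring of two carbons and four nitrogens, in which a pair of nitrogens separates C2 from C9 on either side: N3 and N1 on one, N8 and N11 on the other. C2 bears the methyl ester group and C9 a hydrogen. The other molecule is propargyl alcohol, a terminal alkyne: C6 carries a hydrogen and C10 the hydroxymethyl group. On the right stands one molecule, a bicycle with C2 and C9 as bridgeheads, linked by three two-atom bridges. C2-N3, C2-N8, N1-C9 and N11-C9 each drop to a single bond, N3-N1 and N8-N11 each rise to a double bond, and the triple bond C6-C10 drops to a double bond. The pairing as drawn puts the ester-bearing C2 on the hydrogen-bearing C6, and the hydrogen-bearing C9 on the hydroxymethyl-bearing C10.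

In this class two molecules become one; everything here is at B3LYP-D3(BJ)/def2-SVP in the gas phase, the geometries and harmonic frequencies too; each reaction energy is the difference between the separate, relaxed molecules of the two sides: what the product side has, less what the reactant side has; the free energies refer to 298.15 K and to ideal gases at 1 atm each; by the entropy term is meant minus the temperature times the step's change of entropy: plus where entropy falls, minus where it rises. This step's reaction energy: -47.5 kcal/mol in electronic energy, -29.7 kcal/mol in free energy; the correction is +17.8 kcal/mol. The entropy term, taken alone, is +15.5 kcal/mol: joining two molecules into one turns translation and rotation into vibration; zero-point energy and thermal enthalpy account for the other +2.3 kcal/mol of the correction. Over 30,148 computed steps of every class in which two molecules become one (up to 28 non-hydrogen atoms), the corrections centre on a median of +18.1 kcal/mol, with four in five between +16.0 kcal/mol and +19.8 kcal/mol; for a similar step of a class not counted here the rule by the count of molecules says: add 18.1 kcal/mol to its electronic reaction energy; margin 2.1 kcal/mol. The margin is too narrow for some kinds of joining, though, whose correction is only about 15 kcal/mol. +17.7 kcal/mol is the median correction of 182 counted steps of this one class; four in five of them lie from +15.7 kcal/mol to +19.3 kcal/mol; this step lies inside that range. For a further step of the class: add 17.7 kcal/mol to its electronic reaction energy to obtain the one in free energy; margin 2.0 kcal/mol, the greatest distance from the median inside that range; at least four in five of the counted steps lie within it; it is the correction's spread that the margin measures: how accurate the reaction energy is at this level is another matter. Worked on this step, the rule by the count of molecules gives -29.4 kcal/mol; the calculation has -29.7 kcal/mol; the two lie 0.3 kcal/mol apart, inside the count's margin of 2.1 kcal/mol. By the class's median, -47.5 kcal/mol plus 17.7 kcal/mol, the estimate for this step is -29.8 kcal/mol: a gap of 0.1 kcal/mol to the computed -29.7 kcal/mol, inside the class's margin of 2.0 kcal/mol; of the two the class's rule lands nearer.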